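Which bonds change in the step `COC(=O)[c:7]1[n:3][n:1][cH:9][n:11][n:4]1.C[C:10]#[CH:5]>>COC(=O)[C@@:7]12[N:3]=[N:1][C@@H:9]([N:11]=[N:4]1)[C:10](C)=[CH:5]2`, and what is its barrier?

The ester group sits on C7 of `COC(=O)[c:7]1[n:3][n:1][cH:9][n:11][n:4]1`, a ring of six atoms, four of them nitrogen, and C9, across the ring from C7, bears a hydrogen. N3 and N4 flank C7, while N1 and N11 flank C9. In `[CH:5]#[C:10]C`, C10 bears a methyl group and C5, the other end of the triple bond, bears a hydrogen.

The step drawn here, read from left to right, is a Diels-Alder reaction of an azine with an alkyne.

Two bonds form: C7-C5 joins the ester-bearing carbon to the hydrogen-bearing end of the alkyne, and C9-C10 joins the ring's hydrogen-bearing carbon to the methyl-bearing end. C5-C10 drops to a double bond. In the ring, C7-N3, C7-N4, N1-C9 and N11-C9 drop to single bonds, while N3-N1 and N4-N11 rise to double bonds. The new skeleton is a bicycle with bridgeheads C7 and C9, spanned by three bridges of two atoms each, and each bridgehead now has four single bonds.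

The class here is one where two molecules meet at the saddle point; the barriers stand above the separated molecules, and B3LYP-D3(BJ)/def2-SVP, gas phase, supplied energies, geometries and harmonic frequencies. No vibration is ever at rest; what all of them keep at absolute zero is the zero-point energy, and its change enters the barrier. On this step a correction of +1.3 kcal/mol links the electronic barrier, 10.6 kcal/mol, to the barrier with zero-point energy, 11.9 kcal/mol. Among 182 steps of this class the correction runs from +0.8 kcal/mol to +1.5 kcal/mol in four cases of five, with +1.1 kcal/mol as its median; the step told here lies inside that range. To estimate a further step of this class, add 1.1 kcal/mol to its electronic barrier and expect to be within 0.4 kcal/mol, as for at least four in five counted steps. On this step the rule predicts 11.7 kcal/mol, the calculation finds 11.9 kcal/mol, 0.2 kcal/mol away, inside the margin.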